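`CC(C)(C)[c:8]1[n:9][s:4][c:5](=O)[o:7]1>>CC(C)(C)[C:8]#[N+:9][S-:4].O=[C:5]=[O:7]`

`COc1ccc(-[c:8]2[n:9][s:4][c:5](=O)[o:7]2)cc1>>COc1ccc([C:8]#[N+:9][S-:4])cc1.O=[C:5]=[O:7]`

The pair shown is made of two reactions of a single class: from left to right as drawn, a loss of carbon dioxide from a 1,3,4-oxathiazol-2-one to a nitrile sulfide each time.

Both reactions have one five-membered ring on the left-hand side, closed by C8, N9, S4, C5 and O7, with an exocyclic carbonyl oxygen on C5. The right-hand side of each holds two separate molecules. One is carbon dioxide, made of C5, O7 and that carbonyl oxygen. The other is the nitrile sulfide, an open chain of C8, N9 and S4, in which N9 bears a formal positive charge and S4 a formal negative charge. Two ring bonds are gone on the right-hand side: C8-O7 breaks and S4-C5 breaks, which cuts the ring into these two fragments. C5-O7, a single bond in the ring, rises to a double bond in carbon dioxide. C8-N9, a double bond in the ring, is a triple bond on the right-hand side. The one changed group stands on C8, an atom whose bonds change, on the left-hand side as on the right-hand side. In the tert-butyl member it is the tert-butyl group, joined to C8 through its quaternary carbon. In the 4-methoxyphenyl member it is the 4-methoxyphenyl group, joined to C8 through a carbon of its benzene ring, with the methoxy group at the para position, further off from the atoms whose bonds change.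

The structures of reactants and products were optimised once, in the gas phase, and both media use them; which member has the lower, that is the more negative, reaction energy is said only for differences above 1.0 kcal/mol; the four reaction energies are electronic energies, computed at B3LYP-D3(BJ)/def2-SVP; either member's reaction energy is a difference between the separate, relaxed molecules of the two sides: right-hand side less left-hand side. The reaction energies in the gas phase are 16.2 kcal/mol (the tert-butyl member) and 14.8 kcal/mol (the 4-methoxyphenyl member): a difference of 1.4 kcal/mol, and the 4-methoxyphenyl member lies lower. In a conductor-like polarizable continuum model of acetonitrile, 12.5 kcal/mol is computed as the reaction energy of the tert-butyl member, 11.9 kcal/mol as that of the 4-methoxyphenyl member, 0.6 kcal/mol from each other: no lower member is named. The 4-methoxyphenyl member's reaction energy less the tert-butyl member's equals the energy of an exchange on paper, in which the 4-methoxyphenyl member's reaction runs forwards and the tert-butyl member's backwards. From the gas phase to the conductor-like model of acetonitrile, -3.7 kcal/mol is the shift of the tert-butyl member's reaction energy and -2.9 kcal/mol that of the 4-methoxyphenyl member's; the difference was -1.4 kcal/mol and becomes -0.6 kcal/mol: a change of 0.8 kcal/mol. In this class, where 189 pairs of 157 reactions are counted, 0.3 kcal/mol is the median size of a difference's change, 2.4 kcal/mol that of a reaction energy's shift; in eight pairs out of ten the change is 0.8 kcal/mol or less; 50 pairs can be ranked in the gas phase, and in the conductor-like model of acetonitrile the ranking is unchanged in 33, reversed in none and lost, as too close, in 17; this pair was itself counted. In the case of one more pair from this class, the difference in the gas phase is kept as the estimate in the conductor-like model of acetonitrile, with 0.8 kcal/mol either way covering eight cases out of ten; the ranking is kept in 33 of 50 ranked pairs; single reaction energies are shifted at least twice as much, 2.4 kcal/mol against 0.3 kcal/mol in the median; the 0.8 kcal/mol reflects how the differences scatter, not how accurate the continuum model is. This pair's own difference changes by 0.8 kcal/mol between the two settings, within the rule's 0.8 kcal/mol; the ranking that can be given in the gas phase, with the 4-methoxyphenyl member lower, is too close to call in the conductor-like model of acetonitrile.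

How often such an estimate holds was counted on some computed cases of the class; for further cases it may hold less often.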